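The molecule is an allene that carries a hydroxyl group on one end of its cumulated system, and next to it a carbon bearing an amino group and a second hydroxyl group. In the step `C=[C:8]=[C:2](O)[CH:4](N)[OH:1]>>C=[C:8]([OH:1])/[C:2](O)=[CH:4]/N` that second hydroxyl group changes its carbon: C8-O1 forms and C4-O1 breaks, and the reacting atoms make a ring of four at the transition state.

The Wiberg bond orders (IAO basis, at B3LYP-D3(BJ)/def2-SVP) of the bonds that change, each at the reactant end of the path, at the transition state and at the product end: C8-O1 0.00, 0.47, 1.06; C4-O1 0.94, 0.43, 0.01; C2-C8 1.80, 1.59, 1.08; C2-C4 0.95, 1.09, 1.62.

The synchronicity at the transition state is 0.89: it is counted only over the bonds that form or break (C8-O1 and C4-O1), not over those that only change their order, and 1 would mean that all of them have gone through the same share of their change in bond order.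

The transition state has a single imaginary frequency of 658i cm-1; of the stretching of the two forming and breaking bonds in that mode C8-O1 makes up the largest share, 69%.

Again reactant end, transition state, product end of the path: the labelled atoms' IAO charges, at B3LYP-D3(BJ)/def2-SVP, in e: C8 -0.08, 0.09, 0.20; C2 0.17, 0.07, 0.09; C4 0.19, 0.15, -0.05; O1 -0.55, -0.58, -0.47.

C2 is the hydroxyl-bearing end of the allene, joined on one side to the central allene carbon and on the other to the carbon with the amino group. In the calculation, among the labelled atoms C2 has become more negative by 0.10 e on the way to the transition state, more than any other.

C8 is the central carbon of the allene, held between the terminal methylene group and C2, and it is the atom at which the migrating oxygen O1 arrives. For this atom the computed charges show that among the labelled atoms C8 has become more positive by 0.17 e on the way to the transition state, more than any other.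

The Wiberg orders of an atom's own changing bonds, summed at the reactant end of the path, then at the transition state, then at the product end: C2 (C2-C8 and C2-C4): 2.75, 2.68, 2.70, with less than 0.10 between the three; C8 (C8-O1 and C2-C8): 1.80, 2.06, 2.14, with a value at the transition state that is neither its lowest nor its highest by as much as 0.10.

For the passage of the hydroxyl group across the ring of four atoms the calculation gives a barrier in electronic energy above the minimum at the reactant end of the path at ωB97M-V/def2-TZVP//B3LYP-D3(BJ)/def2-SVP in the gas phase that comes to 51.9 kcal/mol.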